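`C[C@H:7]1[CH:5]=[C:8](c2ccccc2)[CH2:9][S:4]1(=O)=O`

Two bonds have to break: C7-S4 and C9-S4. Both belong to the sulfur atom S4, which leaves the ring with its two oxygens as `O=[S:4]=O`. The carbon frame reorganises in the same step: C7-C5 rises to a double bond, C8-C9 rises to a double bond, and C5-C8 drops to a single bond. Nothing new is joined: every pair of atoms bonded in the products is already bonded in the reactant.

The reactant, `C[C@H:7]1[CH:5]=[C:8](c2ccccc2)[CH2:9][S:4]1(=O)=O`, is a five-membered ring. The methyl group stands on C7, the phenyl group stands on C8, and C9 is a methylene carbon between C8 and S4. Written with labels, one path runs `C[C@H:7]1[CH:5]=[C:8](c2ccccc2)[CH2:9][S:4]1(=O)=O>>C/[CH:7]=[CH:5]\[C:8](c1ccccc1)=[CH2:9].O=[S:4]=O`, the other `C[C@H:7]1[CH:5]=[C:8](c2ccccc2)[CH2:9][S:4]1(=O)=O>>C/[CH:7]=[CH:5]/[C:8](c1ccccc1)=[CH2:9].O=[S:4]=O`.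

Where, then, is the fork? The list of bonds is identical on the two paths, and the paths differ in stereochemistry alone. The new double bond C7-C5 carries the methyl group at one end and the rest of the carbon chain at the other, and these two can lie on the same side or on opposite sides. The Z-alkene path ends in `C=C(/C=C\C)c1ccccc1`, the E-alkene path in `C=C(/C=C/C)c1ccccc1`. Two questions stay open. How far has each bond to S4 come at each transition state? And how high is each barrier?

Progress of a bond needs a measure, and here by bond order is meant the Wiberg bond order in the IAO basis, at B3LYP-D3(BJ)/def2-SVP. Take the Z-alkene path, with its two bonds to S4: C7-S4 is further along than C9-S4 at the Z-alkene transition state. Now the E-alkene path, with the same two bonds: at the E-alkene transition state, C7-S4 is further along than C9-S4.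

Next, the heights. Both paths set out from the one reactant. Energies are given in electronic energy at ωB97M-V/def2-TZVP//B3LYP-D3(BJ)/def2-SVP in the gas phase, unless something else is named, and a barrier is counted from the reactant at its lowest located minimum. For this pair, the calculation finds that from the Z-alkene path to the E-alkene path the barrier in electronic energy above the reactant at its lowest located minimum at ωB97M-V/def2-TZVP//B3LYP-D3(BJ)/def2-SVP in the gas phase goes down by 5.9 kcal/mol, from 38.4 kcal/mol to 32.5 kcal/mol.

Which path does that gap speak for? The E-alkene path is favoured over the Z-alkene path, of the paths computed.

What sets the two transition states apart? Start with the progress of the two bonds to S4. The two paths are about the same in the mean share of their change in bond order that the two breaking bonds have made, the share of its change in bond order that C7-S4 has made, the share of its change in bond order that C9-S4 has made and the synchronicity, all at the transition state.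

And where do the two saddle points stand between the reactant and the products? The transition state is central in both paths.

That leaves the product sides, which both hold `O=S=O` and differ in the arrangement around C7-C5 alone. How do they compare in energy? In the calculation, the reaction energy in electronic energy between the separate, relaxed molecules of the two sides at ωB97M-V/def2-TZVP//B3LYP-D3(BJ)/def2-SVP in the gas phase on the E-alkene path, 18.5 kcal/mol, is lower than that on the Z-alkene path, 21.0 kcal/mol.

One more look at the barriers, now with the method that supplied the geometries: the calculation has it that the barrier in electronic energy above the reactant at its lowest located minimum at B3LYP-D3(BJ)/def2-SVP in the gas phase on the E-alkene path, 19.7 kcal/mol, is lower than that on the Z-alkene path, 23.9 kcal/mol.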